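Cyclopropyl member: `C/[N+:4]([CH2-:7])=[CH:5]/C#N.C1CC1[CH:3]=[CH2:1]>>C[N:4]1[CH2:7][C@@H:3](C2CC2)[CH2:1][C@H:5]1C#N`

Methylseleno member: `C/[N+:4]([CH2-:7])=[CH:5]/C#N.C[Se][CH:3]=[CH2:1]>>C[Se][C@H:3]1[CH2:7][N:4](C)[C@@H:5](C#N)[CH2:1]1`

One class holds both reactions shown: taken from left to right as drawn, either one is a 1,3-dipolar cycloaddition of an azomethine ylide to an alkene.

One swap separates the two: the cyclopropyl member has a cyclopropyl group on C3, and the methylseleno member has a methylseleno group there, bonded through selenium. The left-hand side of each reaction is two separate molecules. One is the ylide, the same in both members: N4 carries a methyl group and a formal positive charge, C7 is a methylene end with a formal negative charge, and C5, double-bonded to N4, carries the cyano group. The other is the alkene, with C3 double-bonded to the methylene carbon C1. The right-hand side of each is a single molecule built on a five-membered ring that runs N4, C7, C3, C1, C5. That side has two new bonds, C5-C1 and C7-C3. C1-C3 drops to a single bond, the carbon-nitrogen double bond at C5 is a single bond there, and the formal charges are gone. The varied group sits directly on C3, an atom whose bonds change: on the left-hand side C3 is an alkene carbon, on the right-hand side a ring carbon joined to C7 and C1.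

Lower means further towards the negative; at 1.0 kcal/mol or less apart, two reaction energies are too close to call; structures are not part of the comparison: reactants and products are those optimised at B3LYP-D3(BJ)/def2-SVP for both levels; gas phase and electronic energy are common to the four reaction energies; right-hand side less left-hand side, taken between the separate, relaxed molecules of the two sides: that is either member's reaction energy.

Taken at M06-2X/def2-TZVP, the reaction energy is -60.9 kcal/mol in the cyclopropyl member's case and -58.1 kcal/mol in the methylseleno member's; the difference comes to 2.8 kcal/mol, and the lower value belongs to the cyclopropyl member.

At ωB97M-V/def2-TZVP, -65.2 kcal/mol is computed as the reaction energy of the cyclopropyl member, -62.7 kcal/mol as that of the methylseleno member; the difference comes to 2.5 kcal/mol, and the lower value belongs to the cyclopropyl member.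

The difference, the methylseleno member's reaction energy less the cyclopropyl member's, is what a formal exchange would cost or give: the methylseleno member's reaction forwards together with the cyclopropyl member's backwards.

The shifts from M06-2X/def2-TZVP to ωB97M-V/def2-TZVP are -4.3 kcal/mol (the cyclopropyl member) and -4.6 kcal/mol (the methylseleno member); with its sign, the difference is +2.8 kcal/mol before and +2.5 kcal/mol after the change, 0.3 kcal/mol apart.

From 354 reactions of this class 381 pairs were formed and counted: the median sizes are 4.5 kcal/mol for the shift of a reaction energy and 0.3 kcal/mol for the change of a difference; in eight pairs out of ten the change stays at 0.7 kcal/mol or less; for the 293 pairs that can be ranked at M06-2X/def2-TZVP, the ranking at ωB97M-V/def2-TZVP is the same in 272, reversed in none and too close to call in 21; that count includes this pair.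

If the pair is a new one of this class, take the difference as it stands at M06-2X/def2-TZVP and use that value at ωB97M-V/def2-TZVP: eight pairs out of ten stay within 0.7 kcal/mol; in 272 of the 293 ranked pairs the lower member stays the same; one reaction energy alone shifts by 4.5 kcal/mol in the median, at least double the 0.3 kcal/mol of a difference; what is measured is the change of level, not the error of either level.

The rule, applied to this pair, misses by 0.3 kcal/mol, within the 0.7 kcal/mol allowed; the ranking is the same both times: the cyclopropyl member lies lower at M06-2X/def2-TZVP and at ωB97M-V/def2-TZVP.

How often such an estimate holds was counted on some computed cases of the class; for further cases it may hold less often.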